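At the reactant end of the path, before any bond has started to change, the molecule is the beta-lactone `C[C@@:3]1(C2OCCO2)[CH2:6][O:4][C:7]1=O`. Its four-membered ring is closed by four atoms in sequence: the substituted carbon C3, the methylene carbon C6, the ring oxygen O4 and the carbonyl carbon C7, which is bonded back to C3. The carbonyl oxygen on C7 stands outside the ring and carries no label. The reaction as drawn is `C[C@@:3]1(C2OCCO2)[CH2:6][O:4][C:7]1=O>>C[C:3](C1OCCO1)=[CH2:6].O=[C:7]=[O:4]`. As drawn, from left to right, this step is a loss of carbon dioxide from a beta-lactone ([2+2] cycloreversion to an alkene). One molecule goes to two, and nothing else enters or leaves. Two bonds of the four-membered ring break, C3-C7 and C6-O4, and these two share no atom. The other two ring bonds stay in place and change their order: C3-C6 rises to a double bond, and O4-C7 rises to a double bond. The fragment made of C7, O4 and the carbonyl oxygen leaves as `O=[C:7]=[O:4]`, in which C7 stands between two doubly bonded oxygens. The fragment made of C3 and C6 with their substituents remains as the alkene `[CH2:6]=[C:3](C)C1OCCO1`. C3 is a quaternary carbon: besides C6 and C7 it carries a methyl group and a five-membered ring with two oxygen atoms, a dioxolane, attached through the carbon that bears both of those oxygens. That acetal carbon is a direct neighbour of C3, and each of its two oxygen atoms lies two bonds from C3. C6 carries two hydrogen atoms and no other group. O4 carries no substituent outside the ring, and C7 carries its carbonyl oxygen and nothing else. C3 is a stereocentre as drawn in the reactant, bearing four different groups; in the alkene it is a doubly bonded carbon with no stereo mark. No hydrogen moves in the step as drawn, and no atom bears a formal charge on either side. The methyl group and the five-membered ring stay bonded to C3 on both sides of the arrow, and C6 ends as the methylene end of the alkene. A bond's progress is the share made of its change in Wiberg bond order from end to end of the path; the energies, electronic, in the gas phase, at B3LYP-D3(BJ)/def2-SVP, count from the minimum at the reactant end of the path. 40.5 kcal/mol up to the saddle point, -15.6 kcal/mol from end to end of the path. The saddle point in numbers: C3-C7 1.83 Å (bond order 0.49) and C6-O4 2.09 Å (bond order 0.25). On the mean the two breaking bonds have come 59% of their way at the saddle point; the 142 steps of its class computed alike show a median of 59%, eight of ten between 57% and 60%: this step lies at that median. Halved at the median of their reaction energies, -14.7 kcal/mol, these steps show a median of 59% at the saddle points of the more downhill half and of 59% in the other half: within a point of each other: in this class the two halves do not part; this step is of the more downhill half. Three classes, computed alike and ordered by their median reaction energies, each with that median and, behind it, the median of how far the bonds have come at its saddle points: an intramolecular Diels-Alder reaction, 166 steps: -36.3 kcal/mol, 35%; this step's class, 142 steps: -14.7 kcal/mol, 59%; a [2+2] cycloreversion of a beta-lactone to a ketene and a carbonyl compound, 143 steps: +25.4 kcal/mol, 62%. Over the steps of this step's class the bond in C3-C7's place is the further along at the saddle point in 0 of every 100, the one in C6-O4's place in 98; in 2 the two are level or no call can be made; in this step C6-O4 is the further along. In this step's class the bonds have come within 2 points of the class's median in eight of ten or more of the steps: so much to allow for on a next step of the class.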